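Notes to self on a pair of four-carbon ring closures. Start from the drawings. The hydrogen member is `C/[C:5](N)=[CH:6]\[CH:9]=[CH:7]\O>>C[C@:5]1(N)[C@H:7](O)[CH:9]=[CH:6]1` and the methyl member is `C[C:9](=[CH:7]\O)/[CH:6]=[C:5](\C)N>>C[C:9]1=[CH:6][C:5](C)(N)[CH:7]1O`. In both, C5 carries an amino group and a methyl group, C7 carries a hydroxy group, and the new bond C5-C7 forms to close a ring of four atoms. C5-C6 drops to a single bond, C7-C9 drops to a single bond, and C6-C9 rises to a double bond. The one change sits on C9. C9 is next to C7, an end of the new bond, and takes no part in that bond itself.

What would one expect from the structures alone? The forecaster reasoned that a group on an inner carbon could act on the new bond only indirectly. It reasoned that the extra methyl group would push the open reactant up a little and would make the shape needed for closure less costly to reach. The forecaster thought that the contact between this methyl group and the hydroxy group on C7 would ease as C7 twists toward the ring. Against that, the forecaster argued that a tighter four-membered transition state would take back part of the gain. The forecaster expected the methyl member to have the lower barrier, with a small gap.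

Convention before any energy: energies are given in electronic energy at ωB97M-V/def2-TZVP//B3LYP-D3(BJ)/def2-SVP in the gas phase, unless something else is named, and a barrier is counted from the minimum at the reactant end of the path. For the effect of the change, the calculation gives that the barrier in electronic energy above the minimum at the reactant end of the path at ωB97M-V/def2-TZVP//B3LYP-D3(BJ)/def2-SVP in the gas phase of the methyl member lies 1.1 kcal/mol below that of the hydrogen member.

Now the transition states, starting with the new bond. For the wording, by bond order is meant the Wiberg bond order in the IAO basis, at B3LYP-D3(BJ)/def2-SVP. On C5-C7, the share of its change in bond order that C5-C7 has made at the transition state of the hydrogen member, 47%, and that at the transition state of the methyl member, 47%, are about the same. On the place along the path, the transition state is central in both members. On where the step ends, the reaction energy in electronic energy between the minima at the two ends of the path at ωB97M-V/def2-TZVP//B3LYP-D3(BJ)/def2-SVP in the gas phase for the methyl member, 9.4 kcal/mol, is lower than that for the hydrogen member, 12.4 kcal/mol.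

At the geometry's own level the calculation gives a barrier of 35.6 kcal/mol in electronic energy above the minimum at the reactant end of the path at B3LYP-D3(BJ)/def2-SVP in the gas phase for the hydrogen member. Beside it stands a barrier of 33.6 kcal/mol in electronic energy above the minimum at the reactant end of the path at B3LYP-D3(BJ)/def2-SVP in the gas phase for the methyl member.

On the direction: the blind forecast that the methyl member would have the lower barrier holds: the barrier in electronic energy above the minimum at the reactant end of the path at ωB97M-V/def2-TZVP//B3LYP-D3(BJ)/def2-SVP in the gas phase for the hydrogen member, 35.0 kcal/mol, is higher than that for the methyl member, 33.9 kcal/mol. On the size of the gap: the blind forecast of 1.5 kcal/mol for the gap by which the methyl member would lie below the other, both barriers taken in electronic energy above the minimum at the reactant end of the path at ωB97M-V/def2-TZVP//B3LYP-D3(BJ)/def2-SVP in the gas phase, came out 0.4 kcal/mol too large, which counts as a hit.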